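Which bonds have to be made and broken in `[CH:3]#[N+:8][NH-:4].C[C:9]#[C:5]C1OCCO1>>C[c:9]1[cH:3][n:8][nH:4][c:5]1C1OCCO1`, and what barrier does the step carry? As drawn, from left to right, this step is a 1,3-dipolar cycloaddition of a nitrile imine to an alkyne. Two bonds have to be made, C3-C9 and N4-C5, and no bond breaks as drawn. The nitrile imine `[CH:3]#[N+:8][NH-:4]` is a chain of three atoms. C3 bears one hydrogen and is triply bonded to N8, which carries the formal positive charge. N8 is singly bonded to N4, which bears one hydrogen and the formal negative charge. The alkyne `C[C:9]#[C:5]C1OCCO1` has its triple bond between C9 and C5. C9 bears a methyl group, and C5 bears the acetal carbon of a dioxolane ring, a five-membered ring with two oxygen atoms. C3, the carbon end of the chain, bonds to the methyl-bearing C9, and N4, the nitrogen end, bonds to C5. C3-N8 and C9-C5, triple in the reactants, are ring bonds in the product. New in `C[c:9]1[cH:3][n:8][nH:4][c:5]1C1OCCO1` is a pyrazole ring, with the formal charges gone: C3 and N4 now bear one hydrogen each, C9 the methyl group, and C5 the dioxolane ring. Both barriers are electronic energies in the gas phase, counted from the complex of the two partners, on geometries from B3LYP-D3(BJ)/def2-SVP. -1.1 kcal/mol: by so much this step's barrier moves from B3LYP/def2-SVP, 16.5 kcal/mol, to B3LYP-D3(BJ)/def2-SVP, 15.4 kcal/mol. The moves of 121 steps computed alike in its class have the median -1.9 kcal/mol; between -2.8 kcal/mol and 0.0 kcal/mol fall eight of ten moves: this step lies inside that span. The barrier at B3LYP-D3(BJ)/def2-SVP of a next step computed alike is estimated by its barrier at B3LYP/def2-SVP with the class's median added, give or take 1.9 kcal/mol: in the class itself that held for eight of ten or more of the steps. The bare distance between this step's two barriers is 1.1 kcal/mol; once the median is added the distance is 0.8 kcal/mol (the sum: 14.6 kcal/mol): within the allowance. This step does not belong to the 121 steps counted.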